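`COC(=O)[C:1](/[CH:7]=[N:2]/c1cccc([N+](=O)[O-])c1)=[N+:4]=[N-:9]`

A methyl ester group and a diazo group share one carbon, C1, and a meta-nitrophenyl group sits on the imine nitrogen N2, as the drawn step shows: `COC(=O)[C:1](/[CH:7]=[N:2]/c1cccc([N+](=O)[O-])c1)=[N+:4]=[N-:9]>>COC(=O)[c:1]1[cH:7][n:2](-c2cccc([N+](=O)[O-])c2)[n:9][n:4]1`. The step drawn here, read from left to right, is a ring closure of an alpha-diazoimine to a 1,2,3-triazole.

The reactant is `COC(=O)[C:1](/[CH:7]=[N:2]/c1cccc([N+](=O)[O-])c1)=[N+:4]=[N-:9]`. C1 is joined to the carbonyl carbon of the ester, to N4 of the diazo group and, by a single bond, to C7. The diazo group ends in N9, with a formal plus charge on N4 and a formal minus charge on N9. C7 carries one hydrogen and a double bond to N2, and N2 carries the aryl ring, whose nitro group stands meta to that nitrogen. Five atoms thus make an open chain, N9, N4, C1, C7 and N2, with N9 and N2 at its two ends and no bond between them.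

Reactant and product are isomers, with no atom gained or lost. One bond forms, N2-N9, and it joins the two ends of the chain. N2-C7 and C1-N4 each drop to a single bond. C7-C1 gains double-bond character. N4 and N9 stay joined to each other. The ester group and the nitro group take no part in these bond changes as drawn.

The product, `COC(=O)[c:1]1[cH:7][n:2](-c2cccc([N+](=O)[O-])c2)[n:9][n:4]1`, has a new five-membered ring of two carbons and three nitrogens. On that ring, C1 bears the ester group, C7 its hydrogen and N2 the aryl ring, while N4 and N9 bear no substituent and no formal charge.

Counted from the reactant at its lowest located minimum: electronic energies, gas phase, geometries from B3LYP-D3(BJ)/def2-SVP throughout. From B3LYP-D3(BJ)/def2-SVP to B3LYP-D3(BJ)/def2-TZVP this step's barrier goes from 7.9 kcal/mol to 9.0 kcal/mol: by +1.1 kcal/mol. The 65 steps of its class computed alike show +1.0 kcal/mol in the median for that change, eight of ten between +0.4 kcal/mol and +1.3 kcal/mol: this step lies inside that span. A next step of this class computed alike: its barrier at B3LYP-D3(BJ)/def2-SVP plus the class's median, give or take 0.6 kcal/mol, is what to expect at B3LYP-D3(BJ)/def2-TZVP: it held in eight of ten or more of these steps. On this step itself 7.9 kcal/mol with the median added gives 8.9 kcal/mol, 0.1 kcal/mol from the 9.0 kcal/mol at B3LYP-D3(BJ)/def2-TZVP: within that allowance; without the median added the miss is 1.1 kcal/mol; this step is one of the 65 steps counted.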